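The forecaster thought of one contact on seeing this drawing: `CC/[CH:1]=[N+:2](\C)[CH2-:3].C1CC1[C:9]#[CH:6]>>CC[C@@H:1]1[N:2](C)[CH2:3][CH:6]=[C:9]1C1CC1`. It reasoned that the bare methylene end at C3 should reach for the hydrogen-bearing alkyne carbon C6.

I read the drawing for myself now. C1 bears the ethyl group and is double-bonded to N2. N2 bears a methyl group and the positive charge. C3 is a methylene carbon with the negative charge. On the other side stands a terminal alkyne. C9 bears the cyclopropyl group, and C6 bears a hydrogen. Two bonds form, C1-C9 and C3-C6. The ring that closes in the product holds five atoms: C1, N2, C3, C6 and C9.

The step drawn here, read from left to right, is a 1,3-dipolar cycloaddition of an azomethine ylide to an alkyne. Partner A is `[CH2-:3]/[N+:2](C)=[CH:1]/CC`, which bears C1, N2 and C3, and partner B is `[CH:6]#[C:9]C1CC1`, which bears C6 and C9.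

I follow the forecaster's line next, one step at a time. The forecaster reasoned that partner A would send electron density into the alkyne. It judged that partner B had no withdrawing group to receive that density. It expected the barrier above the complex to be higher than for an electron-poor alkyne. Now the two contacts. The forecaster reasoned that the ethyl group on C1 would get in the way at the C1-C9 contact. That contact should stay the longer of the two. The forecaster expected C3-C6 to be the shorter, because the methylene end should meet the open end of the alkyne. Both contacts should still be stretched at the saddle point. The forecaster concluded that the ring closure of so reactive a partner should have an early transition state.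

Time to look at the saddle point itself. The optimised structure has a single imaginary frequency of 239i cm-1. I start on the ethyl side, with a C1-C9 distance of 2.59 Å at the transition state. The forecast of 2.40 Å for C1-C9 came out 0.19 Å too short. Now I cross to the methylene side, with a C3-C6 distance of 2.54 Å. The forecast of 2.20 Å for C3-C6 came out 0.34 Å too short. Side by side, C3-C6 at the transition state, 2.54 Å, is shorter than C1-C9, 2.59 Å. I check the motion across the saddle point next. C1-C9 makes up 37% of the stretching of the two forming bonds in the imaginary mode, and C3-C6 makes up 63% of the stretching of the two forming bonds in the imaginary mode. I turn to the product end of the path, which has a C1-C9 distance of 1.53 Å at the product end of the path and a C3-C6 distance of 1.52 Å.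

Lengths alone leave one question open: how far have the bonds come? I fix my terms for that. By bond order is meant the Wiberg bond order in the IAO basis, by charge the IAO charge, at B3LYP-D3(BJ)/def2-SVP. The saddle point carries C1-C9 with a bond order of 0.16 at the transition state and C3-C6 with a bond order of 0.19. Inside partner A it carries C1-N2 with a bond order of 1.35 and C3-N2 with a bond order of 1.33. Inside partner B it carries C9-C6 with a bond order of 2.65. C1-C9 stands at 14% of its change in bond order, and C3-C6 stands at 16% of its change in bond order. On average the two forming bonds stand at 15% of their change in bond order. The blind forecast that the transition state would be early holds: the transition state is early. At the transition state, C3-C6 and C1-C9 are about equally far along. The calculation also has a synchronicity of 0.93 at the transition state. Along the path the bonds change in one stage.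

Energy comes last, and I settle the convention for it now. Unless something else is named, barriers are counted from the complex of the two partners and given in enthalpy, in the gas phase, at ωB97X-D/def2-TZVP//B3LYP-D3(BJ)/def2-SVP. Reaching the saddle point has its price. Partner A needs 3.3 kcal/mol of electronic energy to distort partner A into its transition-state shape at B3LYP-D3(BJ)/def2-SVP in the gas phase. Partner B needs 4.8 kcal/mol of electronic energy to distort partner B into its transition-state shape at B3LYP-D3(BJ)/def2-SVP in the gas phase. Against these stands an electronic interaction energy of -11.4 kcal/mol between the two distorted partners at the transition state at B3LYP-D3(BJ)/def2-SVP in the gas phase. For the whole step the calculation has a -78.7 kcal/mol reaction energy in enthalpy between the minima at the two ends of the path at ωB97X-D/def2-TZVP//B3LYP-D3(BJ)/def2-SVP in the gas phase.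

One thing remains, the height of the climb. One set of structures, the saddle point and the minima on both sides as optimised at B3LYP-D3(BJ)/def2-SVP, gives a barrier in enthalpy above the complex of the two partners in the gas phase of 1.7 kcal/mol at B3LYP-D3(BJ)/def2-SVP, 2.7 kcal/mol at B3LYP/6-31G(d), 1.2 kcal/mol at B3LYP-D3(BJ)/6-31G(d), 1.4 kcal/mol at PBE0-D3(BJ)/def2-TZVP and 3.8 kcal/mol at ωB97X-D/def2-TZVP. The blind forecast of 15.0 kcal/mol for the barrier in enthalpy above the complex of the two partners at ωB97X-D/def2-TZVP//B3LYP-D3(BJ)/def2-SVP in the gas phase came out 11.2 kcal/mol too high.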